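Which bonds have to be made and broken in `O=[C:6]1[CH:2]=[C:4](c2ccccc2)[C@H:9]1c1ccncc1>>O=[C:6]=[CH:2]/[C:4](c1ccccc1)=[CH:9]\c1ccncc1`, and what becomes of C6-C9? As drawn, from left to right, this step is an electrocyclic ring opening of a cyclobutenone to a vinylketene.

Take the left side, `O=[C:6]1[CH:2]=[C:4](c2ccccc2)[C@H:9]1c1ccncc1`. What is it? A four-membered carbon ring, made up of C6, C2, C4 and C9. C6 is the ketone carbon: it holds the oxygen by a double bond and has C2 and C9 as its ring neighbours. C2 carries one hydrogen and is joined to C4 by the double bond of the ring. C4 bears a phenyl ring. C9 bears one hydrogen and a pyridine ring, attached through the carbon opposite the ring nitrogen, and C9 is the one stereocentre of this molecule as drawn.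

Now the right side, `O=[C:6]=[CH:2]/[C:4](=[CH:9]\c1ccncc1)c1ccccc1`. What is it? An open chain that runs from the oxygen through C6, C2 and C4 to C9, with no four-membered ring left. Which bond is gone? C6-C9 breaks. Is any bond new between atoms that were apart on the left? None is. C6-C2 rises to a double bond, C4-C9 rises to a double bond, and C2-C4 drops to a single bond. C6 now has two double bonds, one to the oxygen and one to C2, and that unit is the ketene. C9 is now an alkene carbon with no stereocentre, and the drawing puts C2 and the pyridine ring on the same side of C4-C9.

Only the level of the energy changes: the geometries are those of B3LYP-D3(BJ)/def2-SVP; by reaction energy is meant the difference between the minima at the two ends of the path; electronic energies in the gas phase are used throughout. For this step the calculation gives a reaction energy of -0.3 kcal/mol at M06-2X/def2-TZVP and of 2.3 kcal/mol at ωB97M-V/def2-TZVP: the reaction energy shifts by +2.6 kcal/mol; so the reaction energy changes sign with the level. In this class, with 127 steps counted, the same change of level shifts the reaction energy by +2.6 kcal/mol in the median, by +2.1 kcal/mol to +3.4 kcal/mol in eight of ten; this step is among those counted and lies inside that span. As to a further step of the class, the class's rule gives its reaction energy at ωB97M-V/def2-TZVP as the one at M06-2X/def2-TZVP plus 2.6 kcal/mol; the margin is 0.8 kcal/mol (how far the span above reaches from its median); that margin is on the change of level alone. On this step -0.3 kcal/mol plus 2.6 kcal/mol gives 2.3 kcal/mol, which is the value computed at ωB97M-V/def2-TZVP to the tenth.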